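For `CS[C:5]([O:2][CH2:1][C:6](c1ccncc1)=[CH2:4])=[S:7]>>CS[C:5](=[O:2])[S:7][CH2:4][C:6](c1ccncc1)=[CH2:1]`, how high is the barrier, and how far along is the transition state?

The forecaster reasoned that the change of the thiocarbonyl into a carbonyl would be the main driving force. It reasoned that a carbon-oxygen double bond should be much stronger than a carbon-sulfur double bond.

As drawn, from left to right, this step is a concerted [3,3] rearrangement of an O-allylic thiono compound to the S-allylic thiolo compound.

Let us read the structures slowly, atom by atom. On the left, C5 carries the methylthio group, a double bond to S7 and a single bond to O2. O2 is joined to C1, C1 is joined to C6, and C6 bears the pyridine ring and a double bond to C4. Going to the right, S7-C4 forms and O2-C1 breaks. C5-O2 rises to a double bond, and S7-C5 drops to a single bond. In the same step, C1-C6 rises to a double bond and C6-C4 drops to a single bond.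

Keep those atoms in mind while we return to the forecast. The forecaster concluded that the step should be clearly downhill. It reasoned that such a step should have a transition state that still resembled the reactant. The forecaster expected O2-C1 to be stretched at that point, and it expected S7-C4 to be still long. The forecaster judged that the transition state would be early because of the strong exergonicity and the long forming bond to the large sulfur atom. For the height, the forecaster argued that the methylthio group should lower the barrier somewhat compared with a simple ester rearrangement. It expected the pyridyl group on C6 to stay conjugated and to change the barrier very little. The forecaster judged that the barrier would be one that mild heating could pass.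

Now we can turn to the calculation. Unless something else is named, an energy here is a free energy (low modes after Grimme, 1 M) at M06-2X/def2-TZVP on geometries from B3LYP-D3(BJ)/def2-SVP in the gas phase, and a barrier is counted from the reactant at its lowest located minimum. Between the two ends of the step lies a reaction energy in free energy (low modes after Grimme, 1 M) between the separate, relaxed molecules of the two sides at M06-2X/def2-TZVP//B3LYP-D3(BJ)/def2-SVP in the gas phase that comes to -13.2 kcal/mol. For the climb itself, keeping the structures of the saddle point and of the minima on both sides as B3LYP-D3(BJ)/def2-SVP gave them, the barrier in free energy (low modes after Grimme, 1 M) above the reactant at its lowest located minimum in the gas phase is 23.7 kcal/mol at B3LYP-D3(BJ)/def2-SVP, 24.1 kcal/mol at B3LYP/6-31G(d), 22.4 kcal/mol at B3LYP-D3(BJ)/6-31G(d), 28.1 kcal/mol at ωB97M-V/def2-TZVP and 28.6 kcal/mol at M06-2X/def2-TZVP. The blind forecast of 27.0 kcal/mol for the barrier in free energy (low modes after Grimme, 1 M) above the reactant at its lowest located minimum at M06-2X/def2-TZVP//B3LYP-D3(BJ)/def2-SVP in the gas phase came out 1.6 kcal/mol too low, which counts as a hit.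

Next, look at the two bonds that carry the shift. The breaking one appears with O2-C1 at 1.44 Å at the reactant end of the path and O2-C1 at 1.92 Å at the transition state. The forecast of 2.00 Å for O2-C1 came out 0.08 Å too long, which counts as a hit. Its partner, the forming bond, stands in the optimised structures with S7-C4 at 1.85 Å at the product end of the path and S7-C4 at 2.58 Å at the transition state. The forecast of 2.55 Å for S7-C4 came out 0.03 Å too short, which counts as a hit. At the saddle point, the six atoms of the ring lie roughly as in the chair form of cyclohexane.

How far has each bond come by then? The bond orders are of Wiberg's kind, in the IAO basis and the charges are IAO charges, at B3LYP-D3(BJ)/def2-SVP. The two bonds named so far carry a bond order of 0.31 for S7-C4 at the transition state and a bond order of 0.41 for O2-C1. On the carbonyl side of the ring we find a bond order of 1.40 for C5-O2 and a bond order of 1.38 for S7-C5. On the allyl side we find a bond order of 1.33 for C1-C6 and a bond order of 1.51 for C6-C4.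

The charges belong here as well. The oxygen atom carries -0.29 e on O2 at the reactant end of the path and -0.40 e on O2 at the transition state. The sulfur atom carries -0.15 e on S7 at the reactant end of the path and -0.14 e on S7 at the transition state.

Now put the bond orders on a common scale. S7-C4 stands at 31% of its change in bond order, and O2-C1 stands at 54% of its change in bond order. At the transition state, O2-C1 is further along than S7-C4. The pair shows a synchronicity of 0.73 at the transition state. The two forming and breaking bonds have made 43% of their change in bond order on average at the transition state. The path has a single stage. The blind forecast that the transition state would be early does not hold: this is a central transition state.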